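`CS/[CH:9]=[CH:8]/[CH:5]=[CH2:3].C1CC1[CH:1]=[O:2]`

Bonds to make: C3-C1 forms, joining the methylene end of the diene to the carbonyl carbon, and C9-O2 forms, joining the sulfur-bearing end of the diene to the carbonyl oxygen. The existing bonds get reshuffled as well. C5-C8 rises to a double bond. C3-C5 drops to a single bond. C8-C9 drops to a single bond. C1-O2 drops to a single bond.

Now the two molecules, so I can place everything. The diene is `[CH2:3]=[CH:5]/[CH:8]=[CH:9]/SC`, a butadiene with a methylthio group on one end. Its chain runs C9, C8, C5, C3. C9 carries the sulfur and one hydrogen, the sulfur carries a methyl group, C8 and C5 carry one hydrogen each, and C3 is a plain methylene end with two hydrogens.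

The other molecule is `[O:2]=[CH:1]C1CC1`, cyclopropanecarbaldehyde. C1 is the carbonyl carbon, with one hydrogen and a cyclopropyl group, a three-membered carbon ring. O2 is the carbonyl oxygen and carries nothing else.

Quick tally of what sits on the reacting atoms: the methylthio group on C9 and the cyclopropyl group on C1. C3 has hydrogens alone, and O2 has no substituent. Next door, C8 and C5 bear hydrogen and nothing else.

The product is `CS[C@H:9]1[CH:8]=[CH:5][CH2:3][C@@H:1](C2CC2)[O:2]1`, a single ring of six atoms, five carbons and one oxygen. Going round, it reads O2, C1, C3, C5, C8, C9, and back to O2. The methylthio group stays on C9, which now holds sulfur, the ring oxygen and one hydrogen. The cyclopropyl group stays on C1, which sits between the ring oxygen and the C3 methylene and keeps its hydrogen. The three-membered ring is intact as drawn. C9 and C1 are both stereocentres in the product as drawn.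

As drawn, this reaction is a hetero-Diels-Alder reaction of a diene with a heterodienophile; a card of that class is counted over 33 such reactions that we have computed ourselves, each with a path that joins its two ends; all of them are computed here along the path that takes the endo approach, and pair butadiene or a 1-substituted open-chain diene with an aliphatic aldehyde. A barrier counts from the separated molecules; all energies are electronic, at ωB97M-V/def2-TZVP//B3LYP-D3(BJ)/def2-SVP in the gas phase. Eight of ten barriers of the card lie between 22.6 kcal/mol and 29.4 kcal/mol; the median is 26.2 kcal/mol. As an estimate for a member left out, the median of the others has a mean absolute error of 2.4 kcal/mol; for 55% of the members it lies within two kcal/mol. For this reaction the estimate, the median of the other members, is 26.4 kcal/mol. Computed for this reaction itself, the barrier is 23.8 kcal/mol. That lies inside the span of the card's middle eight tenths. The estimate came out 2.6 kcal/mol too high, a miss about as large as the card's mean error of 2.4 kcal/mol. At the saddle point, C3-C1 measures 1.99 Å to 2.15 Å in eight of ten of the card's reactions, 2.06 Å by the card's estimate and 1.91 Å in the calculation; C9-O2 measures 1.87 Å to 2.05 Å in eight of ten of the card's reactions, 1.97 Å by the card's estimate and 2.20 Å in the calculation. The saddle point is central, judged by how far the bond changes have come.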